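Student: How far does the barrier of this step shift between two kinds of calculation, and what should I allow for on the next step of its kind?

Tutor: Take the groups at the reacting atoms as the drawing gives them: `COC(=O)[c:3]1[n:1][n:11][cH:2][n:8][n:9]1.C[Si](C)(C)[C:7]#[CH:4]>>COC(=O)[C@:3]12[N:1]=[N:11][C@H:2]([N:8]=[N:9]1)[C:7]([Si](C)(C)C)=[CH:4]2`. As drawn, from left to right, this step is a Diels-Alder reaction of an azine with an alkyne. In `COC(=O)[c:3]1[n:1][n:11][cH:2][n:8][n:9]1`, the six-membered ring holds four nitrogens and two carbons, and the carbons C3 and C2 stand opposite each other. C3 carries the methyl ester group and has N1 and N9 as ring neighbours. C2 carries a hydrogen and has N11 and N8 as ring neighbours. In `[CH:4]#[C:7][Si](C)(C)C`, C7 carries the trimethylsilyl group, C4 carries a hydrogen, and a triple bond joins the two. Two bonds form: C3-C4 joins the ester-bearing carbon to the hydrogen-bearing end of the alkyne, and C2-C7 joins the ring's hydrogen-bearing carbon to the silyl-bearing end. Inside the old ring, C3-N1, C3-N9, N11-C2 and N8-C2 each drops to a single bond, while N1-N11 and N9-N8 each rises to a double bond. The triple bond C4-C7 becomes a double bond. The product is a bicycle with C3 and C2 as bridgeheads, joined by three bridges of two atoms each: N1-N11, N9-N8 and C4-C7. The geometries come from B3LYP-D3(BJ)/def2-SVP; the barriers, electronic energies in the gas phase, count from the separated molecules. 12.2 kcal/mol at M06-2X/def2-TZVP, 11.8 kcal/mol at ωB97M-V/def2-TZVP: this step's barrier moves by -0.4 kcal/mol between the two. In its class 182 steps are computed alike, median move -0.2 kcal/mol; eight of ten moves range from -0.7 kcal/mol to +0.2 kcal/mol: this step lies inside that span. At -0.2 kcal/mol the class's median move adds little, so the allowance matters most; on a next step computed alike the M06-2X/def2-TZVP barrier and the class's median together estimate the barrier that ωB97M-V/def2-TZVP would give, allowance 0.5 kcal/mol: in the class itself that held for eight of ten or more of the steps. Taken as it is, this step's barrier at M06-2X/def2-TZVP misses the one at ωB97M-V/def2-TZVP by 0.4 kcal/mol; with the median added the sum reads 12.0 kcal/mol and misses by 0.2 kcal/mol: within the allowance. This step is itself among the 182 steps counted.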